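`c1c[c:9]([N:5]=[N+:2]=[N-:7])[n:4]cn1`

As drawn, the reactant is a six-membered ring holding two nitrogens, with an azide group on C9. C9 stands between a ring carbon and the ring nitrogen N4. The azide chain runs from C9 through N5 and N2 to N7, with the formal positive charge on N2 and the formal negative charge on N7. The azide nitrogen N5 and the ring nitrogen N4 are thus both bonded to C9, and the terminal atom N7 is bonded to N2 alone. The step is `c1c[c:9]([N:5]=[N+:2]=[N-:7])[n:4]cn1>>c1c[c:9]2[n:5][n:2][n:7][n:4]2cn1`. As drawn, from left to right, this step is an azide-tetrazole ring closure. The product as drawn has a five-membered ring of four nitrogens and one carbon, fused to the six-membered ring, and it carries no formal charges. There, N7 is bonded to N2 and to N4, and N5 remains bonded to C9 and to N2. Comparing the two sides atom by atom, the drawing shows one new bond: N4-N7 forms, joining the ring nitrogen to the end of the chain. Both sides hold the same atoms. Along the path the bonds change in one stage.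

What follows is electronic energy at B3LYP-D3(BJ)/def2-SVP in the gas phase wherever nothing else is named, with each barrier counted from the minimum at the reactant end of the path. Bond orders are Wiberg bond orders in the IAO basis. The pair to look at along the path is N4 and N7, the two atoms of the new bond. In the calculation, 1% into the stretch of the path in which the bonds change, the electronic energy at B3LYP-D3(BJ)/def2-SVP in the gas phase stands at 13.7 kcal/mol above the minimum at the reactant end of the path; N4-N7 is 2.46 Å long (bond order 0.09). Where does the transition state lie? The transition state lies at 50% of the stretch of the path in which the bonds change. The bond to read at that point is again N4-N7. 50% into the stretch of the path in which the bonds change, the electronic energy at B3LYP-D3(BJ)/def2-SVP in the gas phase stands at 21.0 kcal/mol above the minimum at the reactant end of the path; N4-N7 is 1.96 Å long (bond order 0.47). For comparison, the point at 50% of that stretch is not the path's end: its energy stands 17.0 kcal/mol above the minimum at the product end of the path. The calculation gives a reaction energy of 4.0 kcal/mol in electronic energy between the minima at the two ends of the path at B3LYP-D3(BJ)/def2-SVP in the gas phase.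

What does the climb from the reactant end to the transition state cost? The path has a barrier of 21.0 kcal/mol in electronic energy above the minimum at the reactant end of the path at B3LYP-D3(BJ)/def2-SVP in the gas phase. Beside it stands a barrier of 20.6 kcal/mol in electronic energy above the minimum at the reactant end of the path at ωB97M-V/def2-TZVP//B3LYP-D3(BJ)/def2-SVP in the gas phase. At which point of the stretch does N4-N7 reach the midpoint of its change? N4-N7 is half changed at 60% of the stretch of the path in which the bonds change. How far has the bond change come at the transition state? Judged by how far the bond change has come at the transition state, 39% (under 40% early, over 60% late), the transition state is early; the per cent of the stretch says where it lies on the way, which is another measure.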